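Start with what sits on the reacting atoms in `COC(=O)C[C:6]1=[C:4](C)[CH2:5][S@:7](=O)[O:3][CH2:2]1>>COC(=O)C[C:6]([C:4](C)=[CH2:5])=[CH2:2].O=[S:7]=[O:3]`. C4 carries a methyl group. C6 carries a methylene that leads to the ester group. C2 and C5 are plain methylene ends, with C2 bonded to O3 and C5 bonded to S7. S7 also bears a second oxygen. C4 and C6 share the ring double bond. The ring has six atoms.

The step drawn here, read from left to right, is a retro-hetero-Diels-Alder loss of sulfur dioxide from a sultine to a diene.

What has to change? C5-S7 breaks and C2-O3 breaks. C4-C6 drops to a single bond. C5-C4 rises to a double bond, C6-C2 rises to a double bond, and O3-S7 rises to a double bond.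

How high should the climb be? The forecaster judged this ring to be a weak adduct. It reasoned that the carbon-oxygen and carbon-sulfur bonds in the ring would be long and polar. The forecaster expected the methyl group on C4 and the ester-bearing methylene on C6 to make the loss of sulfur dioxide a bit easier. The ester group should have only a weak effect on the barrier. And the products? The forecaster expected the separated diene and sulfur dioxide to lie slightly above the sultine in electronic energy. It thought the substituents would trim that uphill value somewhat.

Now you need a convention. Unless something else is named, barriers are counted from the reactant at its lowest located minimum and given in electronic energy, in the gas phase, at ωB97M-V/def2-TZVP//B3LYP-D3(BJ)/def2-SVP.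

How high is the saddle point? It stands at a barrier of 22.5 kcal/mol in electronic energy above the reactant at its lowest located minimum at ωB97M-V/def2-TZVP//B3LYP-D3(BJ)/def2-SVP in the gas phase. The blind forecast of 22.0 kcal/mol for the barrier in electronic energy above the reactant at its lowest located minimum at ωB97M-V/def2-TZVP//B3LYP-D3(BJ)/def2-SVP in the gas phase proved 0.5 kcal/mol too low, which counts as a hit.

Move on to zero-point energy, and the calculation places a barrier of 20.9 kcal/mol in electronic energy with zero-point energy above the reactant at its lowest located minimum at ωB97M-V/def2-TZVP//B3LYP-D3(BJ)/def2-SVP in the gas phase. Turn to enthalpy, and you meet a barrier of 20.8 kcal/mol in enthalpy above the reactant at its lowest located minimum at ωB97M-V/def2-TZVP//B3LYP-D3(BJ)/def2-SVP in the gas phase.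

The free energy of activation is the free energy of the saddle point minus that of the reactant, and it is the quantity that goes into a rate. In its harmonic form, the step shows a barrier of 21.9 kcal/mol in free energy (harmonic, 1 atm) above the reactant at its lowest located minimum at ωB97M-V/def2-TZVP//B3LYP-D3(BJ)/def2-SVP in the gas phase. With the low modes after Grimme you arrive at a barrier of 21.3 kcal/mol in free energy (low modes after Grimme, 1 atm) above the reactant at its lowest located minimum at ωB97M-V/def2-TZVP//B3LYP-D3(BJ)/def2-SVP in the gas phase. Switch the standard state, and the harmonic treatment gives a barrier of 21.9 kcal/mol in free energy (harmonic, 1 M) above the reactant at its lowest located minimum at ωB97M-V/def2-TZVP//B3LYP-D3(BJ)/def2-SVP in the gas phase. The treatment after Grimme then carries a barrier of 21.3 kcal/mol in free energy (low modes after Grimme, 1 M) above the reactant at its lowest located minimum at ωB97M-V/def2-TZVP//B3LYP-D3(BJ)/def2-SVP in the gas phase.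

Where does the step lead? The path ends with a reaction energy of 6.1 kcal/mol in electronic energy between the minima at the two ends of the path at ωB97M-V/def2-TZVP//B3LYP-D3(BJ)/def2-SVP in the gas phase. The path also carries a reaction energy of 7.9 kcal/mol in electronic energy between the minima at the two ends of the path at B3LYP-D3(BJ)/def2-SVP in the gas phase. The separated products show a reaction energy of 10.0 kcal/mol in electronic energy between the separate, relaxed molecules of the two sides at ωB97M-V/def2-TZVP//B3LYP-D3(BJ)/def2-SVP in the gas phase. The blind forecast of 5.0 kcal/mol for the reaction energy in electronic energy between the separate, relaxed molecules of the two sides at ωB97M-V/def2-TZVP//B3LYP-D3(BJ)/def2-SVP in the gas phase proved 5.0 kcal/mol too low.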